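`CC[C:1]([CH:4]=[CH2:5])=[CH2:2].O=C[C:8](Cl)=[CH2:7]`

Note to self, straight off the drawing: an ethyl group on C1, and chlorine and a formyl group both on C8, are the substituents at the reacting atoms in `CC[C:1]([CH:4]=[CH2:5])=[CH2:2].O=C[C:8](Cl)=[CH2:7]>>CC[C:1]1=[CH:4][CH2:5][CH2:7][C@@:8](Cl)(C=O)[CH2:2]1`.

As drawn, from left to right, this step is a Diels-Alder reaction.

On the left, the diene `[CH2:5]=[CH:4][C:1](=[CH2:2])CC` is a butadiene with its ethyl group on the inner carbon C1. The other inner carbon, C4, carries one hydrogen, and the chain ends C2 and C5 are methylene ends. The second molecule, `[CH2:7]=[C:8](Cl)C=O`, is an unsaturated aldehyde whose C8 is double-bonded to the methylene end C7. On the right stands one molecule, `CC[C:1]1=[CH:4][CH2:5][CH2:7][C@@:8](Cl)(C=O)[CH2:2]1`, a cyclohexene whose six-membered ring runs C1, C4, C5, C7, C8, C2. Two bonds form: C5-C7 and C2-C8. Three double bonds are gone: C1-C2 drops to a single bond, C4-C5 drops to a single bond, and C7-C8 drops to a single bond. C4-C1 rises to a double bond, the only one in the ring. In the product, C2, C5 and C7 are ring methylene groups. C8 now has four different substituents, chlorine, formyl and the ring neighbours C7 and C2, and it is drawn as a stereocentre of one defined configuration.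

A reaction energy is the difference between the separate, relaxed molecules of the two sides; the comparison is of electronic energies in the gas phase; both levels are run on one set of geometries, from B3LYP-D3(BJ)/def2-SVP.

This step's reaction energy reads -47.2 kcal/mol at M06-2X/def2-TZVP and -49.5 kcal/mol at ωB97M-V/def2-TZVP: a shift of -2.3 kcal/mol.

In this class, with 4,069 steps counted, the same change of level shifts the reaction energy by -2.7 kcal/mol in the median, by -4.1 kcal/mol to -1.8 kcal/mol in eight of ten; this step, one of those counted, lies inside that span.

Given a further step of the class, the reaction energy at ωB97M-V/def2-TZVP is estimated as the one at M06-2X/def2-TZVP less 2.7 kcal/mol, usually to within 1.4 kcal/mol (how far that span reaches from its median); it is the shift's spread that the margin measures: how near either level comes to the true value is another matter.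

Applied to this step, the rule turns -47.2 kcal/mol into -49.9 kcal/mol (less 2.7 kcal/mol), against -49.5 kcal/mol at ωB97M-V/def2-TZVP, a gap of 0.4 kcal/mol, inside the margin.

How often such an estimate holds was counted on some computed cases of the class; for further cases it may hold less often.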